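I start with the bonds in `COc1ccc([C-:6]([CH:7]=[CH2:4])[N+:3](C)=[CH2:8])cc1>>COc1ccc([C:6]2=[CH:7][CH2:4][CH2:8][N:3]2C)cc1`. C8-C4 forms, and that is the one new bond. No bond is drawn as breaking. N3-C8 drops to a single bond. C7-C4 drops to a single bond. C6-C7 rises to a double bond.

As drawn, from left to right, this step is a 1,5-electrocyclisation of a C-vinyl azomethine ylide.

Now the groups. C6 carries the minus charge as drawn and bears the methoxyphenyl ring. N3 carries the plus charge and bears a methyl group. C8 and C4 are both methylene ends, and these are the two atoms I have to join. The product holds a five-membered ring with one nitrogen in it.

That leaves me with open questions. How close are the two methylene ends at the saddle point? How far has the new bond come? What are the neighbouring bonds doing meanwhile? Does charge shift on the two ends? How high is the climb, and where does the step finish? I take them in turn.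

I begin with the gap. The calculation places the two carbons at a C8-C4 distance of 2.45 Å at the transition state. The closed ring has a C8-C4 distance of 1.54 Å at the product end of the path.

Now I need a measure of progress. The bond orders are of Wiberg's kind, in the IAO basis and the charges are IAO charges, at B3LYP-D3(BJ)/def2-SVP. C8-C4 has made 31% of its change in bond order at the transition state, with a C8-C4 bond order of 0.42. Around the new bond I read a C6-C7 bond order of 1.43, an N3-C8 bond order of 1.30 and a C7-C4 bond order of 1.48.

Next I compare the two carbons being joined. For one of them I find a charge of -0.32 e on C8 at the reactant end of the path and a charge of -0.26 e on C8 at the transition state. For the other I find a charge of -0.36 e on C4 at the reactant end of the path and a charge of -0.35 e on C4 at the transition state.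

So where does the saddle point lie between the two ends? The transition state is early. Is there any intermediate stop on the way? The path has a single stage.

Now for the energies. Barriers are counted from the reactant at its lowest located minimum; unless something else is named they are given in free energy (low modes after Grimme, 1 M), in the gas phase, at PBE0-D3(BJ)/def2-TZVP//B3LYP-D3(BJ)/def2-SVP. The climb to the saddle point comes out as a barrier in free energy (low modes after Grimme, 1 M) above the reactant at its lowest located minimum at PBE0-D3(BJ)/def2-TZVP//B3LYP-D3(BJ)/def2-SVP in the gas phase that comes to 9.8 kcal/mol. For the finish of the step I have a reaction energy in free energy (low modes after Grimme, 1 M) between the separate, relaxed molecules of the two sides at PBE0-D3(BJ)/def2-TZVP//B3LYP-D3(BJ)/def2-SVP in the gas phase that comes to -40.3 kcal/mol.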